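I read the drawing before anything else: `C1C[C@H](/C(=N/OCc2ccccc2)c2c1c(ccc2)C)[CH2:5]n1ncnc1.C1(c2ccccc2C(=O)[N:6]1[O:3])=O>>N(=C1/c2cccc(c2CC[C@H]1[CH:5]n1cncn1)C)/OCc1ccccc1.c1cccc2C([N:6]([OH:3])C(c21)=O)=O`. C5 is a methylene carbon. One of its neighbours is a nitrogen of the triazole ring. The other is a ring carbon of the substrate, and that ring carbon sits next to the carbon double-bonded to the nitrogen with the benzyloxy group. C5 carries two hydrogens, and H5 is the one that moves. Now the partner. The phthalimide oxyl has a five-membered ring with two carbonyl groups, fused to a benzene ring. N6 stands between those carbonyl groups, and O3 sits on N6 as the radical oxygen. I commit to the bond list. C5-H5 breaks. H5-O3 forms. Read left to right, the step is a hydrogen atom transfer to the phthalimide N-oxyl radical. Three questions are open. How long are these two bonds at the transition state? What happens to N6-O3, right beside the new bond? How large is the barrier? I take them one at a time. The substrate has C5-H5 at 1.09 Å at the path's reactant end. The transition state has 1.23 Å for H5-O3 and 1.33 Å for C5-H5. The hydroxy product has an H5-O3 distance of 0.97 Å at the product end of the path. Now N6-O3. I set three pictures side by side. Across them I find N6-O3 of length 1.25 Å at the path's start, an N6-O3 distance of 1.33 Å in the transition structure and an N6-O3 distance of 1.36 Å at the product end. That leaves the energy. One note on the energies: counting starts at the complex of both partners, with gas-phase electronic energy. The source of both energies and geometries is OrbMol v2 (a neural network potential). The potential imitates ωB97M-V/def2-TZVPD. The electronic energies were corrected by a small network trained on related steps at the potential's target DFT level. How high is the barrier for this step? I get a barrier that comes to 28.7 kcal/mol. And where does the step finish? For the whole step I write down an energy of reaction of 12.0 kcal/mol between the two end minima, the products lying together as one complex. Just one starting conformer and arrangement of the partners was followed. Zero-point energy is missing from the electronic energies, while a hydrogen moves in this step.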